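`CC(=O)Oc1cccc([C:9]#[N+:3][S-:8])c1.Cl[C:5]#[CH:1]`

Two bonds have to be made, C9-C1 and S8-C5, and no bond is drawn as breaking: `CC(=O)Oc1cccc([C:9]#[N+:3][S-:8])c1.Cl[C:5]#[CH:1]>>CC(=O)Oc1cccc(-[c:9]2[n:3][s:8][c:5](Cl)[cH:1]2)c1`. What do the structures say on their own? C9 carries the benzene ring with the ester group and is triply bonded to N3, and N3 bears S8. C1 holds the hydrogen, C5 holds the chlorine, and these two carbons are triply bonded to each other. In the drawn product, C9, N3, S8, C5 and C1 make up a five-membered ring, with C9-N3 and C1-C5 both inside it. As drawn, from left to right, this step is a 1,3-dipolar cycloaddition of a nitrile sulfide to an alkyne.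

Before any barrier can be weighed, one has to ask where its structures come from. The saddle point and the minima on both sides were optimised at B3LYP-D3(BJ)/def2-SVP, and each other level named here is a single point on those geometries. The level is B3LYP-D3(BJ)/def2-SVP in the gas phase and the energies are given in electronic energy, unless something else is named; a barrier is counted from the separated molecules. How high does the saddle point stand? And what number does each of the other levels put on it?

The starting figure is a barrier of 7.5 kcal/mol in electronic energy above the separated molecules at B3LYP-D3(BJ)/def2-SVP in the gas phase. Take the basis set next, with the functional kept: on those geometries the calculation returns a barrier of 9.7 kcal/mol in electronic energy above the separated molecules at B3LYP-D3(BJ)/def2-TZVP//B3LYP-D3(BJ)/def2-SVP in the gas phase. Now take the functional, with the basis set kept: here the calculation has a barrier of 7.2 kcal/mol in electronic energy above the separated molecules at PBE0-D3(BJ)/def2-SVP//B3LYP-D3(BJ)/def2-SVP in the gas phase. One level remains, with both functional and basis set changed, and it yields a barrier of 12.9 kcal/mol in electronic energy above the separated molecules at ωB97X-D/6-311+G(d,p)//B3LYP-D3(BJ)/def2-SVP in the gas phase.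

What about the two ends of the path? The same four levels have to be asked again, in the same order. The starting figure here is a reaction energy in electronic energy between the separate, relaxed molecules of the two sides at B3LYP-D3(BJ)/def2-SVP in the gas phase that comes to -85.0 kcal/mol. The change of basis set brings a reaction energy in electronic energy between the separate, relaxed molecules of the two sides at B3LYP-D3(BJ)/def2-TZVP//B3LYP-D3(BJ)/def2-SVP in the gas phase that comes to -81.9 kcal/mol. The change of functional brings a reaction energy in electronic energy between the separate, relaxed molecules of the two sides at PBE0-D3(BJ)/def2-SVP//B3LYP-D3(BJ)/def2-SVP in the gas phase that comes to -95.0 kcal/mol. The remaining level brings a reaction energy in electronic energy between the separate, relaxed molecules of the two sides at ωB97X-D/6-311+G(d,p)//B3LYP-D3(BJ)/def2-SVP in the gas phase that comes to -87.0 kcal/mol.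

A sceptic still wants each barrier set against the starting one, with its direction and its size. How far apart do they lie? For the basis set, going from B3LYP-D3(BJ)/def2-SVP to B3LYP-D3(BJ)/def2-TZVP//B3LYP-D3(BJ)/def2-SVP, in electronic energy in the gas phase, raises the barrier, counted from the separated molecules, by 2.2 kcal/mol. For the functional, going from B3LYP-D3(BJ)/def2-SVP to PBE0-D3(BJ)/def2-SVP//B3LYP-D3(BJ)/def2-SVP, in electronic energy in the gas phase, moves the barrier, counted from the separated molecules, by 0.3 kcal/mol, which counts as about the same. For the level that changes both, going from B3LYP-D3(BJ)/def2-SVP to ωB97X-D/6-311+G(d,p)//B3LYP-D3(BJ)/def2-SVP, in electronic energy in the gas phase, raises the barrier, counted from the separated molecules, by 5.4 kcal/mol.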